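Which groups sit on the reacting atoms of `O=[N+]([O-])c1ccc([C:5]#[N+:4][CH-:9][C:3](C(F)(F)F)=[CH2:6])cc1>>O=[N+]([O-])c1ccc([C:5]2=[N:4][CH:9]=[C:3](C(F)(F)F)[CH2:6]2)cc1`?

C5 carries a para-nitrophenyl group, and C3 carries a trifluoromethyl group. C9 bears one hydrogen, and C6 is a methylene end with two hydrogens.

The step drawn here, read from left to right, is a 1,5-electrocyclisation of a C-vinyl nitrile ylide.

How are these atoms linked in the reactant? In `[CH2:6]=[C:3]([CH-:9][N+:4]#[C:5]c1ccc([N+](=O)[O-])cc1)C(F)(F)F` an open chain runs through C5, N4, C9, C3 and C6. C5-N4 is a triple bond, and N4 has the formal positive charge. The formal negative charge stands on C9, the next atom along the chain. C9-C3 is a single bond and C3-C6 is a double bond. C5 and C6, the two ends of the chain, have no bond to each other.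

Which bonds must change? The new bond C5-C6 forms between the two ends of the chain. C5-N4 becomes a double bond. C9-C3 rises to a double bond. C3-C6 drops to a single bond.

What is new in the product? The structure `O=[N+]([O-])c1ccc([C:5]2=[N:4][CH:9]=[C:3](C(F)(F)F)[CH2:6]2)cc1` holds a five-membered ring of four carbons and one nitrogen. C5 now bears N4, C6 and the para-nitrophenyl group, and C3 bears C9, C6 and the trifluoromethyl group. N4 and C9 carry no formal charge.

Electronic energies in the gas phase, barriers from the reactant at its lowest located minimum; both levels on geometries from B3LYP-D3(BJ)/def2-SVP.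

This step's barrier reads 13.8 kcal/mol at B3LYP-D3(BJ)/def2-SVP and 12.2 kcal/mol at B3LYP-D3(BJ)/def2-TZVP, a move by -1.6 kcal/mol.

In its class the 145 steps computed alike have a median move of -0.6 kcal/mol; eight of ten are found in the span from -1.0 kcal/mol to -0.4 kcal/mol: this step lies under the lower end of that span.

The barrier at B3LYP-D3(BJ)/def2-TZVP of a next step computed alike is estimated by its barrier at B3LYP-D3(BJ)/def2-SVP with the class's median added, give or take 0.4 kcal/mol: in eight of ten cases or more a counted step stayed within the allowance.

Left as it stands, this step's 13.8 kcal/mol at B3LYP-D3(BJ)/def2-SVP lies 1.6 kcal/mol from its barrier at B3LYP-D3(BJ)/def2-TZVP; after the median is added the sum, 13.2 kcal/mol, stands 1.0 kcal/mol away, outside the allowance.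

This step does not belong to the 145 steps counted.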